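Let us put the step on the board and look at it for a while: `n1([C@H]([C@:1]([O-:10])(OCC(F)(F)F)[NH2+:5]CCC)C(C)C)nnc(c1)[C@H](C)NC([C@@H](N)[C@@H](C)O)=O.c1c[nH:4][c:7](=[O:6])cc1>>[NH:5](CCC)[C@:1]([OH:10])([C@@H](n1nnc([C@H](C)NC([C@H]([C@@H](C)O)N)=O)c1)C(C)C)OCC(F)(F)F.c1[n:4][c:7](ccc1)[OH:6]`.

Seeing these structures, the forecaster thought that an alkoxide and an ammonium on one carbon should lie very high in energy in the gas phase. The drawing shows a proton relay by way of 2-pyridone which converts a zwitterionic tetrahedral adduct into the neutral form.

Before we go on with that reasoning, we read the drawing together. On the left, C1 carries N5, O10, the trifluoroethoxy oxygen and a carbon of the side chain. N5 bears a positive charge and two hydrogens, one of them H5, and O10 bears a negative charge. In the pyridone, H4 sits on N4, and O6 is the carbonyl oxygen on C7. On the right, the former H4 sits on O10, the former H5 sits on O6, and the adduct carries no formal charge. So two bonds form, O10-H4 and H5-O6, and two bonds break, N5-H5 and N4-H4.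

Back to the forecaster. The forecaster argued that O10 should be far more basic than the pyridone nitrogen. Transfer of H4 would then be strongly downhill and close to free of any barrier. That should mean an early, low transition state. The forecaster pictured the minimum as a shallow well on a steep downhill slope, so the barrier should be small. H4 should move before H5, since the alkoxide should pull hard. The forecaster reasoned that O10-H4 should be partly formed at the saddle point, with H4 near the midpoint. N5-H5 should be only somewhat stretched, because the ammonium proton should move later.

Now we turn to the calculation. OrbMol v2 (a neural network potential) produced both geometries and energies. Barriers start from the minimum on the reactant side, as gas-phase electronic energy; in that minimum the molecules form one complex.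

How high is the climb? The computation returns a barrier of 5.1 kcal/mol. The blind guess of 2.5 kcal/mol for the barrier came out 2.6 kcal/mol too low. For the step as a whole, the board carries a reaction energy of -2.7 kcal/mol between the two end minima, with the products still together as one complex. Just one starting arrangement and conformer of the partners was followed.

Now the bonds themselves. The Wiberg bond orders come from GFN2-xTB. Around H4 we write down O10-H4 with a bond order of 0.50 in the transition state and N4-H4 with a bond order of 0.36. Around H5 we have H5-O6 with a bond order of 0.24 and N5-H5 with a bond order of 0.64. Two heavy-atom bonds belong on the board as well, C1-O10 with a bond order of 1.15 and O6-C7 with a bond order of 1.36.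

Then we come to the lengths, and we begin at the pyridone nitrogen. Here we set N4-H4 at 1.05 Å at the start of the path beside N4-H4 measuring 1.35 Å in the transition structure. The oxygen that receives H4 comes next, with an O10-H4 length of 0.99 Å in the path's last minimum beside an O10-H4 separation of 1.15 Å in the transition state. The guess of 1.25 Å for O10-H4 proved 0.10 Å too long.

On the other side of the ring of atoms, O6 receives H5, and we note H5-O6 of length 1.00 Å at the product end of the path and H5-O6 at 1.42 Å at the transition state. H5-O6 at the saddle point, 1.42 Å, is longer than O10-H4, 1.15 Å.

One bond remains on our list. For the nitrogen that gives up H5, the computation returns N5-H5 measuring 1.04 Å at the reactant end of the path and N5-H5 at 1.13 Å at the saddle. The forecast of 1.15 Å for N5-H5 turned out 0.02 Å too long. The potential was built to copy ωB97M-V in def2-TZVPD. A fit to DFT on like steps lowered the energy of the saddle point by three tenths of a kcal/mol. Electronic energies include no zero-point energy, and a hydrogen moves in this step.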